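`O/[CH:9]=[N:6]/[CH:8]=[CH2:1].C=[CH2:7]`

We start with the groups on the board. C9 carries a hydroxyl group and is double-bonded to N6. On the other side of N6 sits C8, and C8 is double-bonded to the methylene end C1. The partner is ethylene, and one of its carbons, C7, bears H7. Here is the whole reaction as drawn: `O/[CH:9]=[N:6]/[CH:8]=[CH2:1].C=[CH2:7]>>C=[CH:7][CH:9](O)/[N:6]=[CH:8]\[CH3:1]`.

Let us read the changes off the two sides. C1-H7 and C9-C7 are new bonds, and C7-H7 breaks. C9-N6 drops to a single bond, C8-N6 rises to a double bond, and C1-C8 drops to a single bond. The reacting atoms C1, C8, N6, C9, C7 and H7 form a ring of six atoms at the transition state.

What should we look for? From the structures one would expect C9-C7 to develop first, with the hydroxyl group on C9 polarising that carbon. The hydrogen should begin to move only once that contact has grown. The path should then show two stages: carbon-carbon bond formation, then hydrogen migration. The forecaster reasoned that C7-H7 would lengthen before C1-H7 could take shape. The transition state should be late, with a product-like carbon-carbon distance and a partly transferred hydrogen. The forecaster reasoned that the bare ethylene, the distorted chain and the electron count would all add to the barrier, but was mistaken to call that count unfavourable: the chain's π bonds and the C7-H7 bond supply a thermally allowed sextet.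

Now we walk along the path. Throughout, energies are given in electronic energy at B3LYP-D3(BJ)/def2-SVP in the gas phase, unless something else is named, and a barrier is counted from the complex of the two partners. For the bonds, by bond order is meant the Wiberg bond order in the IAO basis. We keep our eyes on C1-H7, C9-C7 and C7-H7: at 2% of the stretch of the path in which the bonds change the electronic energy at B3LYP-D3(BJ)/def2-SVP in the gas phase is 18.1 kcal/mol above the complex of the two partners, with C1-H7 at 2.01 Å (bond order 0.04), C9-C7 at 2.40 Å (0.07), C7-H7 at 1.09 Å (0.91).

Where does the saddle point lie? The transition state lies at 60% of the stretch of the path in which the bonds change. The same three bonds, C1-H7, C9-C7 and C7-H7, give us its geometry: at 60% of the stretch of the path in which the bonds change the electronic energy at B3LYP-D3(BJ)/def2-SVP in the gas phase is 44.2 kcal/mol above the complex of the two partners, with C1-H7 at 1.61 Å (bond order 0.28), C9-C7 at 1.85 Å (0.57), C7-H7 at 1.23 Å (0.62).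

The point at 60% of that stretch is not the path's end: its energy stands 53.6 kcal/mol above the minimum at the product end of the path. The calculation gives a reaction energy of -9.4 kcal/mol in electronic energy between the minima at the two ends of the path at B3LYP-D3(BJ)/def2-SVP in the gas phase.

How high is the saddle point? Computed, the climb comes out as a barrier in electronic energy above the complex of the two partners at B3LYP-D3(BJ)/def2-SVP in the gas phase that comes to 44.2 kcal/mol. Right beside it we write a barrier in electronic energy above the complex of the two partners at ωB97M-V/def2-TZVP//B3LYP-D3(BJ)/def2-SVP in the gas phase that comes to 50.5 kcal/mol. For the height of the climb, the blind forecast of 40.0 kcal/mol for the barrier in electronic energy above the complex of the two partners at B3LYP-D3(BJ)/def2-SVP in the gas phase came out 4.2 kcal/mol too low.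

How do C9-C7 and the two bonds to H7 stand at the saddle point? At the transition state, C1-H7 is less advanced than C9-C7, and at the transition state, C7-H7 is less advanced than C9-C7.

Then the place of the saddle point on the path: the blind forecast that the transition state would be late does not hold: judged by how far the bond changes have come, the transition state is central. The forecast that the path would run in two stages does not hold: the path has a single stage. Over at H7, the forecast that C7-H7 would change before C1-H7 along the path stays open: the calculation does not settle it.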